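Student: Which bonds change when this diazo compound meets this imine, and what margin do I keep on the barrier?

Tutor: Start with the groups at the reacting atoms. The diazo compound `C[CH:2]=[N+:7]=[N-:6]` carries a methyl group and one hydrogen on C2, the carbon end of its chain of C2, N7 and N6. The imine `C[C:9](C)=[N:5]C(F)(F)F` has two methyl groups on C9, and its N5 bears a trifluoromethyl group. The product as drawn is `C[C@H:2]1[N:7]=[N:6][N:5](C(F)(F)F)[C:9]1(C)C`.

As drawn, from left to right, this step is a 1,3-dipolar cycloaddition of a diazo compound to an imine.

In the drawing of the diazo compound, N7 holds a formal positive charge and N6 a formal negative charge, and C2 is double-bonded to N7. In the imine, C9 is double-bonded to N5. C2-C9 forms between the diazo carbon and the imine carbon, and N6-N5 forms between the terminal nitrogen and the imine nitrogen. C2-N7 drops to a single bond, and C9-N5 drops to a single bond. The product is a five-membered ring of C2, N7, N6, N5 and C9, and it has no formal charges. N5 ends with three single bonds: to N6, to C9 and to the carbon of the trifluoromethyl group. C2 is drawn as a stereocentre.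

Every structure stays as optimised in the gas phase; a solvent model changes the energy alone; the barriers told here are electronic energies, all at B3LYP-D3(BJ)/def2-SVP; as its zero a barrier has the separated molecules. In a conductor-like polarizable continuum model of acetonitrile this step's barrier is 8.8 kcal/mol; in the SMD (solvation model based on density) continuum model of acetonitrile it is 8.4 kcal/mol; that makes a shift of -0.4 kcal/mol. Looking at all 65 counted steps of this class, the barrier shifts by a median of -0.9 kcal/mol, in eight of ten steps by -1.5 kcal/mol to -0.4 kcal/mol; this step, itself counted, lies at the upper edge of that span. Where a further step of this class comes in, the barrier in the SMD model of acetonitrile is estimated as the one in the conductor-like model of acetonitrile less 0.9 kcal/mol; the margin on that is 0.6 kcal/mol (so far does the span reach from its median); the margin tells how well the one model's barrier can stand in for the other's, nothing on either model's accuracy; with 0.6 kcal/mol of margin on 0.9 kcal/mol, eight cases of ten share the sign of the shift, while its size runs from -1.5 kcal/mol to -0.4 kcal/mol. On the present step 8.8 kcal/mol less 0.9 kcal/mol comes out at 7.9 kcal/mol, and the calculation in the SMD model of acetonitrile has 8.4 kcal/mol, a distance of 0.5 kcal/mol, inside the margin; the barrier in the conductor-like model of acetonitrile, left as it is, lies 0.4 kcal/mol from the value computed in the SMD model of acetonitrile: nearer than the rule's estimate.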